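What does it cost this aryl radical to close a new ring onto its own allyl group? Here is the step as drawn: `COc1c(OC)c(OC)cc(N2C(=O)[C@@H](Oc3ccccc3)[C@H]2c2cc(c(c([c:5]2)OC[CH:4]=[CH2:9])OC)N)c1>>c1ccc(cc1)O[C@@H]1C(=O)N(c2cc(c(c(c2)OC)OC)OC)[C@@H]1c1[c:5]2c(c(c(c1)N)OC)OC[C@@H:4]2[CH2:9]`. The reaction is a five-membered ring closure by an aryl radical onto an allyl group.

Which bonds change, then? One bond forms, C4-C5, and C9-C4, drawn double in the reactant, turns into a single bond. Nothing breaks as drawn. Where is the unpaired electron? In the reactant it sits on C5, an aryl carbon with no hydrogen; in the product it sits on C9, the terminal methylene carbon. What flanks C5? On one side stands the ring carbon carrying the allyl oxygen, on the other the ring carbon carrying the four-membered ring with its nitrogen and carbonyl group. C4 is tied through one methylene group to that oxygen.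

So you have two questions for the transition state. How close have C4 and C5 come, and how much has C9-C4 stretched? The computed structure shows C4-C5 of length 2.35 Å at the saddle, beside C9-C4 of length 1.34 Å at the saddle. Compare C9-C4 measuring 1.32 Å at the path's reactant end and C9-C4 measuring 1.48 Å at the path's end. The new bond appears as C4-C5 measuring 1.52 Å at the product end.

Now, what about energy? Note this: counting starts at the minimum on the reactant side, in gas-phase electronic energy. A neural network potential named OrbMol v2 produced energies and geometries. How high is the climb? This step has a barrier of 2.8 kcal/mol. And where does it finish? The balance of the step is a reaction energy of -35.8 kcal/mol, from the first minimum to the last. The path was traced from a single initial conformer. The potential was trained to match ωB97M-V/def2-TZVPD.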